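`CC(C)c1cccc[n:3]1.[CH3:6][Br:9]`

The ring nitrogen N3 of `CC(C)c1ccccn1` has no hydrogen and no alkyl group on it, but the ring carbon right next to it carries an isopropyl group. The ring carbon on its other side carries only a hydrogen. The ring has six atoms, five of them carbon. The other molecule, `[CH3:6][Br:9]`, has a single carbon, C6, with three hydrogens and the bromine Br9 on it. Drawn with its labels, the reaction is `CC(C)c1cccc[n:3]1.[CH3:6][Br:9]>>CC(C)c1cccc[n+:3]1[CH3:6].[Br-:9]`. N3-C6 forms and C6-Br9 breaks. Two neutral molecules go in, and a charged ring and a bromide ion come out. As drawn, from left to right, this step is a Menshutkin-type alkylation of an azine at nitrogen by an alkyl halide.

Before I plan anything around a barrier, I want to know what that number is measured against. How high is the climb from these two molecules to the saddle point? Is that height one number or several? From which starting point is it counted, and does it move when the energy comes from another method or another medium?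

What follows is electronic energy at ωB97M-V/def2-TZVP on geometries from B3LYP-D3(BJ)/ma-def2-SVP (with p functions on hydrogen) in a conductor-like polarizable continuum model of acetonitrile wherever nothing else is named, with each barrier counted from the separated molecules; the geometries were optimised in that medium too. For the climb from the two molecules, the calculation gives a 15.5 kcal/mol barrier in electronic energy above the separated molecules at ωB97M-V/def2-TZVP//B3LYP-D3(BJ)/ma-def2-SVP (with p functions on hydrogen) in a conductor-like polarizable continuum model of acetonitrile.

Two molecules offer a second place to start the count, because they can first settle into a complex. Starting from that complex, the same saddle point carries a 17.6 kcal/mol barrier in electronic energy above the complex of the two partners at ωB97M-V/def2-TZVP//B3LYP-D3(BJ)/ma-def2-SVP (with p functions on hydrogen) in a conductor-like polarizable continuum model of acetonitrile. The method used for the structures has its own gap between the two starting points: counted from the complex of the two partners the barrier in electronic energy at B3LYP-D3(BJ)/ma-def2-SVP (with p functions on hydrogen) in a conductor-like polarizable continuum model of acetonitrile is 3.2 kcal/mol higher than counted from the separated molecules. One caution: in a basis of this size each partner borrows the other's basis functions once the two are close, which lowers the complex and the transition state by a few kcal/mol against the separated molecules (basis-set superposition).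

What happens to the height when the structures stay put and only the method for the energy is swapped? On the geometries optimised at B3LYP-D3(BJ)/ma-def2-SVP (with p functions on hydrogen), the saddle point's and those of the minima on both sides, the barrier in electronic energy above the separated molecules in a conductor-like polarizable continuum model of acetonitrile comes to 9.6 kcal/mol at B3LYP-D3(BJ)/ma-def2-SVP (with p functions on hydrogen), 13.1 kcal/mol at PBE0-D3(BJ)/def2-TZVP, 15.4 kcal/mol at ωB97X-D/def2-TZVP and 15.5 kcal/mol at ωB97M-V/def2-TZVP. Those are four readings of one saddle point.

The surroundings are the last thing to vary. How much does the barrier depend on the medium around the molecules? Three media can be set against no medium at all. Going from the gas phase to a conductor-like polarizable continuum model of dichloromethane at B3LYP-D3(BJ)/ma-def2-SVP (with p functions on hydrogen), both on the geometries optimised in a conductor-like polarizable continuum model of acetonitrile, in electronic energy, lowers the barrier, counted from the separated molecules, by 6.3 kcal/mol. Next, going from the gas phase to a conductor-like polarizable continuum model of acetonitrile at B3LYP-D3(BJ)/ma-def2-SVP (with p functions on hydrogen), both on the geometries optimised in a conductor-like polarizable continuum model of acetonitrile, in electronic energy, lowers the barrier, counted from the separated molecules, by 7.1 kcal/mol. Then, going from the gas phase to a conductor-like polarizable continuum model of water at B3LYP-D3(BJ)/ma-def2-SVP (with p functions on hydrogen), both on the geometries optimised in a conductor-like polarizable continuum model of acetonitrile, in electronic energy, lowers the barrier, counted from the separated molecules, by 7.2 kcal/mol.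

Where does the step lead once the saddle point is passed? The step has a -19.3 kcal/mol reaction energy in electronic energy between the minima at the two ends of the path at ωB97M-V/def2-TZVP//B3LYP-D3(BJ)/ma-def2-SVP (with p functions on hydrogen) in a conductor-like polarizable continuum model of acetonitrile. The path shows a -23.4 kcal/mol reaction energy in electronic energy between the minima at the two ends of the path at B3LYP-D3(BJ)/ma-def2-SVP (with p functions on hydrogen) in a conductor-like polarizable continuum model of acetonitrile.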